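Good, eyes on the board, and start with what you can read from the drawing alone. Here is one furan of our series, `Br[c:5]1o[cH:2][cH:7][cH:8]1`, and here is its partner, `Clc1ccccc1[CH:6]=[O:3]`. Look at C5 in the furan. It carries a bromine, and its ring neighbours are the ring oxygen and C8. Now look at C2, the other ring carbon bonded to that oxygen. It carries a hydrogen, and its other ring neighbour is C7. In the partner, C6 is the aldehyde carbon. It is double-bonded to O3, and it carries a hydrogen and a benzene ring, with a chlorine on the ring carbon next to the point of attachment.

What do these two molecules do to each other? Read it off the whole reaction: `Br[c:5]1o[cH:2][cH:7][cH:8]1.Clc1ccccc1[CH:6]=[O:3]>>Clc1ccccc1[C@@H:6]1[C@@:5]2(Br)O[C@H:2]([CH:7]=[CH:8]2)[O:3]1`. Two bonds form, C5-C6 and C2-O3. Now follow the double bonds as drawn. C5-C8 drops to a single bond. C7-C2 drops to a single bond. C6-O3 drops to a single bond. C8-C7 rises to a double bond. The ring oxygen keeps its bonds to C5 and C2, and the group on C5 stays on C5 in the product. At the transition state the reacting atoms form a ring of six atoms: C5, C6, O3, C2, C7 and C8. All five members of the series share these bond changes as drawn, and they share that ring of six.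

So what differs from member to member? Only the group on C5. The aldehyde is the same in all five, and C2 carries its hydrogen in every member. You can see, then, that the change sits directly on one of the two carbons that take up a new bond, and that it touches neither C6 nor O3. Side by side, the remaining furans are `CCc1ccco1`, `Clc1ccco1`, `COc1ccco1` and `CSc1ccco1`.

How do you sort them? Use the atom bonded to C5. In the bromo member and the chloro member, that atom is a halogen. In the methoxy member it is an oxygen, and in the methylthio member it is a sulfur, each of these carrying a methyl group. In the ethyl member it is a carbon, the methylene carbon of the ethyl group.

Now, what are we after? How high is the barrier in each member? Which other quantity changes from member to member along with it? How far have the two new bonds come at the transition state, and how evenly? We take these one at a time, and you leave the answers to the calculation.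

We need a convention for the energies: here the level is ωB97M-V/def2-TZVP//B3LYP-D3(BJ)/def2-SVP in the gas phase, energies are told in electronic energy and a barrier is measured from the separated molecules, save where something else is named. Take a halogen on C5 and set it against a carbon on C5. The barrier in electronic energy above the separated molecules at ωB97M-V/def2-TZVP//B3LYP-D3(BJ)/def2-SVP in the gas phase for the bromo member, 23.6 kcal/mol, is higher than that for the ethyl member, 22.2 kcal/mol. Now put the second halogen beside the oxygen on C5. The barrier in electronic energy above the separated molecules at ωB97M-V/def2-TZVP//B3LYP-D3(BJ)/def2-SVP in the gas phase for the chloro member, 23.6 kcal/mol, and that for the methoxy member, 23.2 kcal/mol, are about the same. That leaves the sulfur on C5, and here you get a 23.7 kcal/mol barrier in electronic energy above the separated molecules at ωB97M-V/def2-TZVP//B3LYP-D3(BJ)/def2-SVP in the gas phase for the methylthio member. And the spread over the series? Across the five you are looking at a range of 1.5 kcal/mol between the lowest and the highest value of the barrier in electronic energy above the separated molecules at ωB97M-V/def2-TZVP//B3LYP-D3(BJ)/def2-SVP in the gas phase in the series.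

Hold those barriers in mind and bring in one other quantity at a time. What about the energy of the overall reaction? In rising order of the reaction energy in electronic energy between the separate, relaxed molecules of the two sides at ωB97M-V/def2-TZVP//B3LYP-D3(BJ)/def2-SVP in the gas phase: the methoxy member, -0.2 kcal/mol; the chloro member, 1.0 kcal/mol, and the ethyl member, 1.1 kcal/mol, and the bromo member, 1.2 kcal/mol, about the same; the methylthio member, 2.4 kcal/mol.

Next comes a question of geometry. How long is each forming bond at the saddle point? Take C5-C6, the bond at the carbon that bears the group. In rising order of the length of C5-C6 at the transition state: the ethyl member, 1.95 Å, and the bromo member, 1.97 Å, and the chloro member, 1.97 Å, about the same; the methoxy member, 2.02 Å, and the methylthio member, 2.03 Å, about the same. Then turn to C2-O3, the bond at the carbon that carries the hydrogen. The optimised structures have a C2-O3 distance of 1.88 Å at the transition state of the bromo member, a C2-O3 distance of 1.89 Å at the transition state of the ethyl member and a C2-O3 distance of 1.89 Å at the transition state of the chloro member. The two remaining members have a C2-O3 distance of 1.85 Å at the transition state of the methoxy member and a C2-O3 distance of 1.81 Å at the transition state of the methylthio member.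

Distances are one measure of how far a bond has come. For a second measure you need a definition: by bond order is meant the Wiberg bond order in the IAO basis, at B3LYP-D3(BJ)/def2-SVP. Begin with the two halogens on C5: on average the two forming bonds stand at 53% of their change in bond order at the transition state of the bromo member, and on average the two forming bonds stand at 53% of their change in bond order at the transition state of the chloro member. Then take a carbon and an oxygen on C5: on average the two forming bonds stand at 54% of their change in bond order at the transition state of the ethyl member, and on average the two forming bonds stand at 54% of their change in bond order at the transition state of the methoxy member. Then take the sulfur on C5: on average the two forming bonds stand at 55% of their change in bond order at the transition state of the methylthio member. Where on the path does the saddle point stand, then? The transition state is central in all five members.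

One quantity remains: how evenly do the two forming bonds change? The calculation reports a synchronicity of 0.93 at the transition state of the bromo member, a synchronicity of 0.90 at the transition state of the ethyl member and a synchronicity of 0.92 at the transition state of the chloro member. Beside those you can put a synchronicity of 0.97 at the transition state of the methoxy member and a synchronicity of 1.00 at the transition state of the methylthio member. Now compare the two forming bonds within a single member, starting from the oxygen on C5. C5-C6 and C2-O3 are about equally far along at the transition state of the methoxy member. Put the same question to the sulfur on C5, and you find that C5-C6 and C2-O3 are about equally far along at the transition state of the methylthio member.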